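`[NH:8]=[CH2:7].CC[CH:1]([NH2:6])[CH2:3]C`

The forecaster pictured a ring of six atoms in which one molecule hands two groups to the other in a single event. To the forecaster, the step was a group transfer in which a carbon-carbon single bond plays the part usually played by a bond to hydrogen. The forecaster reasoned that this strong single bond would have to be largely broken at the transition state while the compensating new bonds would be only partly made, so that the barrier should be high. It reasoned further that the lone pair on N6 should push electron density toward C1, and that this help should keep the barrier below that of an all-carbon analogue. The forecaster argued that the same types of bond are traded on both sides, so the step should be close to thermoneutral. From that balance the forecaster inferred that the transition state should be central. For the hydrogen in flight it expected a place between the two nitrogen atoms, and it expected both partial bonds to be stretched beyond a normal length, with the hydrogen closer to N6 than to N8.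

The drawn structures give the frame. The reactants are the imine `[NH:8]=[CH2:7]` and the amine `CC[CH:1]([NH2:6])[CH2:3]C`; the products are `[H]/[N:6]=[CH:1]/CC` and `C[CH2:3][CH2:7][NH2:8]`. Between the two sides C7-C3 forms and N8-H6 forms, while C3-C1 breaks and H6-N6 breaks. C1-N6 rises to a double bond, and C7-N8 drops to a single bond. The reacting atoms H6, N6, C1, C3, C7 and N8 make up a ring of six atoms at the transition state.

The geometry comes next. The calculation gives 2.30 Å for C7-C3 and 1.43 Å for N8-H6 and 2.52 Å for C3-C1 and 1.16 Å for H6-N6 at the transition state. On what the electronic descriptors mean: the charges are IAO charges and the bond orders are of Wiberg's kind, in the IAO basis, at B3LYP-D3(BJ)/def2-SVP on the data set's geometries. For the carbon-carbon pair, the bond order of C7-C3 at the transition state, 0.41, is larger than that of N8-H6, 0.33, and the bond order of C3-C1 at the transition state, 0.30, is smaller than that of H6-N6, 0.57. The two carbon-nitrogen bonds of the ring show, by the calculation, a bond order of 1.52 for C1-N6 at the transition state and a bond order of 1.56 for C7-N8. On how far each bond has changed: C3-C1 has made 69% of its change in bond order, and C7-C3 has made 41% of its change in bond order. For the two bonds to hydrogen, H6-N6 has made 38% of its change in bond order, and N8-H6 has made 35% of its change in bond order. Over the whole ring, on average the four forming and breaking bonds stand at 46% of their change in bond order. The calculated charges put -0.42 e on C3 and 0.25 e on H6.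

The question of height remains, and it needs a convention: barriers are counted from the separate reactants, each as the data set optimised it on its own; unless something else is named they are given in electronic energy, in the gas phase, at B3LYP-D3/TZVP. The energies are the RGD1 data set's own, at B3LYP-D3/TZVP; the set assigned the saddle point to this reaction with a trained classifier and reports no path followed from it at a DFT level; bond orders and charges are ours, at B3LYP-D3(BJ)/def2-SVP on the data set's geometries. The calculation gives a 63.4 kcal/mol barrier in electronic energy at B3LYP-D3/TZVP in the gas phase (above the separate reactants, each as the data set optimised it on its own). The balance of the two sides is, by the calculation, a reaction energy in electronic energy at B3LYP-D3/TZVP in the gas phase (between the molecules of the two sides, each as the data set optimised it on its own) that comes to -3.8 kcal/mol. At this level the step lies on the downhill side of the forecaster's guess that it would be close to thermoneutral. For the back reaction the calculation gives a reverse barrier in electronic energy at B3LYP-D3/TZVP in the gas phase (above the separate products, each as the data set optimised it on its own) that comes to 67.2 kcal/mol.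

The verdicts can now be taken item by item. On the barrier: the blind forecast of 49.0 kcal/mol for the barrier in electronic energy at B3LYP-D3/TZVP in the gas phase (above the separate reactants, each as the data set optimised it on its own) was 14.4 kcal/mol too low. On the position of the transition state: the blind forecast that the transition state would be central holds: the transition state is central. On the bond from the hydrogen to the imine nitrogen: the blind forecast of 1.35 Å for N8-H6 at the transition state was 0.08 Å too short, which counts as a hit. On the bond from the hydrogen to the amine nitrogen: the forecast of 1.25 Å for H6-N6 was 0.09 Å too long, which counts as a hit. A second calculation, at the more reliable ωB97M-V/def2-TZVP//B3LYP-D3(BJ)/def2-SVP and with each molecule at its lowest located minimum, gives this step a forward barrier of 71.6 kcal/mol.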